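`COc1ccc(/[CH:9]=[CH:6]\[CH2:5][O:3][C:1]#[N:4])cc1`

C9 carries the varied group in both reactants: a 4-methoxyphenyl ring in `COc1ccc(/[CH:9]=[CH:6]\[CH2:5][O:3][C:1]#[N:4])cc1` and an isopropoxy oxygen in `CC(C)O/[CH:9]=[CH:6]\[CH2:5][O:3][C:1]#[N:4]`. C6, next to it, bears only a hydrogen and links to C5, which holds O3. O3 carries the cyano group, C1 and N4. The reaction as drawn is `COc1ccc(/[CH:9]=[CH:6]\[CH2:5][O:3][C:1]#[N:4])cc1>>COc1ccc([C@@H:9]([CH:6]=[CH2:5])[N:4]=[C:1]=[O:3])cc1`. N4-C9 forms and O3-C5 breaks, C5-C6 and C1-O3 rise to double bonds, C1-N4 drops from a triple to a double bond, and C6-C9 drops to a single bond. The varied group sits on an atom that gains a bond.

What should this change do? The forecaster pictured the allyl fragment taking on cationic character over C5 and C9, while the cyanate part would carry the negative charge. It reasoned that any group feeding electrons into C9 should lower the barrier. It expected the 4-methoxyphenyl group to spread the positive charge over its ring and to stabilise the reactant alkene. The forecaster expected the isopropoxy group to place a lone pair directly at C9, which would be the more effective stabilisation. It also expected the enol ether reactant to eat into that advantage. The forecaster concluded that the isopropoxy member would have the lower barrier, and it guessed the size of the gap as well.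

Unless something else is named, an energy here is an electronic energy at ωB97M-V/def2-TZVP on geometries from B3LYP-D3(BJ)/def2-SVP in the gas phase and a barrier is counted from the reactant at its lowest located minimum. The blind forecast that the isopropoxy member would have the lower barrier holds: the barrier in electronic energy above the reactant at its lowest located minimum at ωB97M-V/def2-TZVP//B3LYP-D3(BJ)/def2-SVP in the gas phase for the 4-methoxyphenyl member, 18.4 kcal/mol, is higher than that for the isopropoxy member, 13.1 kcal/mol. As for the margin, the blind forecast of 3.0 kcal/mol for the gap by which the isopropoxy member would lie below the other, both barriers taken in electronic energy above the reactant at its lowest located minimum at ωB97M-V/def2-TZVP//B3LYP-D3(BJ)/def2-SVP in the gas phase, came out 2.3 kcal/mol too small. In the calculation, the barrier in electronic energy above the reactant at its lowest located minimum at ωB97M-V/def2-TZVP//B3LYP-D3(BJ)/def2-SVP in the gas phase of the 4-methoxyphenyl member lies 5.3 kcal/mol above that of the isopropoxy member.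

How far has each bond come at the transition state? By bond order is meant the Wiberg bond order in the IAO basis, by charge the IAO charge, at B3LYP-D3(BJ)/def2-SVP. The bonds to ask about are N4-C9, which ends on the carbon with the varied group, and then O3-C5. The two members are about the same in the share of its change in bond order that N4-C9 has made, the share of its change in bond order that O3-C5 has made, the charge on O3 and the charge on C5, all at the transition state. Within each member, at the transition state of the isopropoxy member, O3-C5 is further along than N4-C9, and at the transition state of the 4-methoxyphenyl member, N4-C9 is less advanced than O3-C5. Along the path, the transition state is early in both members.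

What differs at the two ends of the new bond? On the nitrogen end, the charge on N4 at the transition state of the isopropoxy member, -0.46 e, is more negative than that at the transition state of the 4-methoxyphenyl member, -0.43 e. On the carbon end, where the varied group sits, the charge on C9 at the transition state of the 4-methoxyphenyl member, -0.01 e, is more negative than that at the transition state of the isopropoxy member, 0.19 e.

Both products carry N4 on C9 beside a new terminal double bond. At the end of the step, the reaction energy in electronic energy between the reactant and the product, each at its lowest located minimum at ωB97M-V/def2-TZVP//B3LYP-D3(BJ)/def2-SVP in the gas phase for the 4-methoxyphenyl member, -25.0 kcal/mol, is lower than that for the isopropoxy member, -23.0 kcal/mol.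

For a second comparison of the two members, the barrier in electronic energy above the reactant at its lowest located minimum at B3LYP-D3(BJ)/def2-SVP in the gas phase for the isopropoxy member, 9.3 kcal/mol, is lower than that for the 4-methoxyphenyl member, 13.6 kcal/mol.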